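Question: for the rearrangement `CC(=O)c1c[cH:11][cH:2][cH:5][c:4]1[O:10][CH2:1][CH:8]=[CH2:9]>>CC(=O)C1=C[CH:11]=[CH:2][C@@H:5]([CH2:9][CH:8]=[CH2:1])[C:4]1=[O:10]`, describe how the bonds change along the computed path, where the transition state lies, and how high the barrier is.

Answer. The reactant `[CH2:9]=[CH:8][CH2:1][O:10][c:4]1[cH:5][cH:2][cH:11]cc1C(C)=O` is a benzene ring that carries two groups on neighbouring ring carbons: an acetyl group and an allyloxy group. The allyloxy oxygen O10 sits on ring carbon C4. On one side of C4 stands the carbon with the acetyl group; on the other side stands C5, which bears only a hydrogen. The allyl chain runs from O10 through the methylene carbon C1 and the middle carbon C8 to the terminal methylene carbon C9. In the product `[CH2:1]=[CH:8][CH2:9][C@@H:5]1[CH:2]=[CH:11]C=C(C(C)=O)[C:4]1=[O:10]` the allyl group is attached to C5 through C9, C4 and O10 make up a ketone carbonyl, and C5 has become a stereocentre with four single bonds.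

Reading one structure against the other gives the list of changes. C5-C9 forms and O10-C1 breaks. C4-O10 rises to a double bond, and so does C1-C8, while C8-C9 drops to a single bond. Within the carbocycle, the bonds C5-C4 and C5-C2 are drawn single in the product and C2-C11 is drawn double. The atoms O10, C1, C8, C9, C5 and C4 form a six-membered ring at the transition state, whose shape is a boat; C2-C11 lies outside that ring.

Three things remain open. Do C5-C9 and O10-C1 change together or one after the other? Where on the path is the transition state? How high is the barrier?

Two conventions are needed for what comes next: unless something else is named, an energy here is an electronic energy at B3LYP-D3(BJ)/def2-SVP in the gas phase, and a barrier is counted from the minimum at the reactant end of the path, and the bond orders are of Wiberg's kind, in the IAO basis.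

Now walk from the reactant end toward the product end, keeping an eye on the ether bond and on the gap between C5 and C9. In the calculation, at 49% of the stretch of the path in which the bonds change the electronic energy at B3LYP-D3(BJ)/def2-SVP in the gas phase is 35.1 kcal/mol above the minimum at the reactant end of the path, with C5-C9 at 2.36 Å (bond order 0.26), O10-C1 at 2.16 Å (0.29). The top of the path is close by: the transition state lies at 55% of the stretch of the path in which the bonds change. The next thing to look at is the same pair of contacts beyond the top, on the product side of the path. There, at 73% of the stretch of the path in which the bonds change the electronic energy at B3LYP-D3(BJ)/def2-SVP in the gas phase is 32.7 kcal/mol above the minimum at the reactant end of the path, with C5-C9 at 2.06 Å (bond order 0.56), O10-C1 at 2.39 Å (0.10).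

As for the sequence of the two bonds, along the path C5-C9 lags behind O10-C1.

That leaves the height. The path's own top corresponds to a barrier in electronic energy above the minimum at the reactant end of the path at B3LYP-D3(BJ)/def2-SVP in the gas phase that comes to 35.3 kcal/mol. A single-point energy on the same geometries yields a barrier in electronic energy above the minimum at the reactant end of the path at ωB97M-V/def2-TZVP//B3LYP-D3(BJ)/def2-SVP in the gas phase that comes to 42.6 kcal/mol.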